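Methoxymethyl member: `CC[C:3](=[O:7])/[C:8](COC)=[C:6](/C)[O:5][C:9](C)=O>>CC/[C:3]([O:7][C:9](C)=O)=[C:8](\COC)[C:6](C)=[O:5]`

3-furyl member: `CC[C:3](=[O:7])/[C:8](c1ccoc1)=[C:6](/C)[O:5][C:9](C)=O>>CC/[C:3]([O:7][C:9](C)=O)=[C:8](\c1ccoc1)[C:6](C)=[O:5]`

As drawn, from left to right, either reaction is a 1,5-shift of an acyl group between the two oxygens of an enol ester of a 1,3-dicarbonyl compound.

One change separates the two structures: the group on C8. In the methoxymethyl member, C8 carries a methylene joined to an ether oxygen, and that oxygen bears a methyl group. In the 3-furyl member, C8 carries a furan ring through one of its ring carbons. That ring has five atoms, one of them oxygen, and the attachment carbon is not next to the ring oxygen.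

The rest is shared. Each reactant has an ethyl ketone at C3, with O7 as its carbonyl oxygen. C3 is bonded to C8, C8 is double-bonded to C6, and C6 bears a methyl group and O5. O5 carries an acetyl group, whose carbonyl carbon is C9.

In both reactions O7-C9 forms and O5-C9 breaks, which puts the acetyl group on O7. In the same step, C3-C8 rises to a double bond, C8-C6 drops to a single bond, C6-O5 rises to a double bond and O7-C3 drops to a single bond.

The changed group stands on C8, the middle carbon between C3 and C6. C8 belongs to neither O7-C9 nor O5-C9, and it lies two bonds from O5 and two bonds from O7. Its bond to the group is drawn alike on both sides.

Each product is an enol acetate at C3, which bears the ethyl group and O7, with a methyl ketone at C6, where O5 is now the carbonyl oxygen.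

Either member's barrier starts from the reactant at its lowest located minimum; all barriers here are electronic energies from one level, B3LYP-D3(BJ)/def2-SVP; both media use one set of geometries, optimised in the gas phase; no lower barrier is named where the two lie within 1.0 kcal/mol.

The methoxymethyl member comes to a barrier of 13.5 kcal/mol in the gas phase, the 3-furyl member to one of 12.2 kcal/mol, a gap of 1.3 kcal/mol with the 3-furyl member as the lower.

In a conductor-like polarizable continuum model of toluene the calculation gives 13.3 kcal/mol for the methoxymethyl member and 12.2 kcal/mol for the 3-furyl member; between the two lies a gap of 1.1 kcal/mol, the 3-furyl member being the lower.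

The barriers move by -0.2 kcal/mol for the methoxymethyl member and by 0.0 kcal/mol for the 3-furyl member between the gas phase and the conductor-like model of toluene; the gap, the 3-furyl member's barrier less the methoxymethyl member's, goes from -1.3 kcal/mol to -1.1 kcal/mol: a move of 0.2 kcal/mol.

Taking the counted pairs of the class together, 311 pairs of 235 reactions, a gap moves by 0.2 kcal/mol in the median where a barrier moves by 0.3 kcal/mol (sizes alone), and by 0.5 kcal/mol or less in eight pairs of ten; 175 of the pairs have a gap that is called in the gas phase: in the conductor-like model of toluene the order is kept in 158 of these, turned round in none and too close to call in 17; this pair is one of those counted.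

If a further pair of this class is in question, take the gap in the gas phase as the estimate of the gap in the conductor-like model of toluene, usually to within 0.5 kcal/mol; against a gap's 0.2 kcal/mol, a barrier's own median move is 0.3 kcal/mol: more, but not twice as much; how true the continuum model is lies outside these numbers.

This pair's gap moves by 0.2 kcal/mol, within the allowance of 0.5 kcal/mol; the pair's order holds: the 3-furyl member has the lower barrier in the gas phase and in the conductor-like model of toluene.

How often such an estimate holds was counted on some computed cases of the class; for further cases it may hold less often.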